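I start with the bonds, and I want the whole step in view: `[CuH:1]<-1<-2(<-[CH2:3]=[CH:4]1CCSc1ncnc3n(Cc4cccnc4)ncc31)<-[P](C)(C)CCC[P]2(C)C>>[Cu:1]<-1(<-[P](C)(C)CCC[P]1(C)C)[CH2:3][CH2:4]CCSc1ncnc2n(Cc3cnccc3)ncc12`. In the drawing C4-H1 forms, and Cu1-H1 and Cu1-C4 break. Arrows mark ligand atoms that lend electrons to the metal, and neighbouring carbons with arrows are held side-on as one unit. The change drawn is an insertion of an alkene into a copper-hydrogen bond that leaves copper on the end carbon.

I read the metal now. In the starting complex Cu1 holds bis(dimethylphosphino)propane. Both phosphorus atoms of that ligand sit on Cu1, each with two methyl groups, and a propane chain links them. Cu1 also holds H1 and the alkene C3-C4, side-on. C3 is the end carbon, with two hydrogens of its own. C4 has one hydrogen and carries the chain. That chain runs through a sulfur to a fused aromatic ring system with a pyridylmethyl group. The atom on the move is H1, which travels from Cu1 to C4. In the final form Cu1 keeps both phosphorus atoms and sits on C3, and C3-C4 is a single bond.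

The drawing leaves questions. Who picked the direction of addition? The drawing fixed the direction of addition, the calculation did not choose it, and the direction with Cu1 on C4 is not told here. Was another group of the molecule tried? No other reactive group of the molecule was tried. Which spin state do I have? The complex was computed as a singlet at all three points. Does Cu1-H1 stretch before H1 settles on C4? Does Cu1 loosen its hold on C4? Does C3-C4 stretch? What does the step cost, and what does it release? Is the way back harder?

I note the method before any value. A neural network potential named OrbMol v2 provided geometries and energies; the potential was trained to reproduce ωB97M-V/def2-TZVPD, and geometries and energies carry a correction from a small network, which learned at that level from related steps but from none that leave copper on the end carbon.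

On to the shape. Cu1-H1 is 1.60 Å before the step and 1.64 Å in the transition state. C4-H1 is 1.64 Å in the transition state. Before the step Cu1-C4 is 2.16 Å, at the transition state 2.12 Å. Before the step C4-C3 is 1.36 Å, at the saddle point 1.42 Å. No bond lengths are quoted for the end, as too few were checked.

Then the energies. The zero is the starting form, in gas-phase electronic energy. I get an 11.2 kcal/mol barrier. One initial conformer stands behind the barrier. Counted from the start, the final form is 18.1 kcal/mol lower. I also note a barrier that comes to 29.3 kcal/mol for the way back. Zero-point energy is left out of the electronic energies, while a hydrogen moves in this step. I keep the frame of the step in mind as I finish. This is a single step of the cycle, from a complex taken as already formed.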